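Which bonds have to be made and broken in `c1cncc(-c2cc[c:2]([N:4]=[N+:1]=[N-:3])[n:9]c2)c1>>c1cncc(-c2cc[c:2]3[n:4][n:1][n:3][n:9]3c2)c1`? N9-N3 forms, and no bond breaks outright. C2-N4 gains double-bond character, and the computed bond order of N1-N3 goes down. Only one of these bonds is new.

Where do these atoms stand in the reactant? In `[N-:3]=[N+:1]=[N:4][c:2]1ccc(-c2cccnc2)c[n:9]1`, a six-membered ring bears an azide group on C2, and the ring nitrogen N9 is the direct neighbour of C2. The azide chain runs from C2 through N4 and N1 to its end atom N3. As drawn, N1 has a formal positive charge and N3 a formal negative one. A second six-membered ring with a nitrogen atom in it stands on the ring carbon para to C2; none of its atoms carries a label, and none of its bonds is on the list of changes.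

What does each atom have to do? N3 starts as a chain end with the single neighbour N1, and it ends with two neighbours, N1 and N9. N9 starts with two neighbours in its ring and takes on a third, N3. N4 keeps its two neighbours, C2 and N1.

What does the product look like? In `c1cncc(-c2cc[c:2]3[n:4][n:1][n:3][n:9]3c2)c1`, a five-membered tetrazole ring is fused to the six-membered ring that holds N9, and the two rings share C2 and N9. The drawn structure has no formal charges. Nothing enters or leaves: one molecule closes on itself, and reactant and product are isomers.

How high is the barrier to this closure?

Each number in a solvent rests on single points at the gas-phase geometries, in electronic energy at B3LYP-D3(BJ)/def2-SVP, and is set against the gas phase; the barrier is counted from the minimum at the reactant end of the path; up to 0.5 kcal/mol counts as about the same. The calculation gives a barrier of 20.9 kcal/mol in the gas phase.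

In acetonitrile the conductor-like model lowers the barrier by 1.6 kcal/mol and SMD lowers it by 2.4 kcal/mol. In toluene the conductor-like model lowers the barrier by 0.8 kcal/mol and SMD lowers it by 1.5 kcal/mol. Of the two solvents in the conductor-like model, acetonitrile gives the lower barrier, by 0.8 kcal/mol.

Charges are IAO charges. The labelled atoms are N4, N1 and N3 of the azide chain, with C2 and N9 of the ring that bears it; at them N9-N3 forms, C2-N4 gains double-bond character and the bond order of N1-N3 goes down. At the transition state the labelled atoms bear 0.38 e less charge, signs aside, than at the reactant end of the path. Of every 100 steps computed alike whose labelled atoms bear over 0.10 e less charge, signs aside, at the transition state, acetonitrile in the conductor-like model lowers the barrier in 31, leaves it about the same in 35 and raises it in 34: this step is one of the 31 with the lower barrier; in SMD acetonitrile lowers this step's barrier.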